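Look at the reactant `C1COC([C@H:9]([CH:4]=[CH2:2])[O:1][C:6]#[N:5])O1` with me. C9 carries three things: the cyanate oxygen O1, the vinyl group C4 and C2, and a five-membered dioxolane ring. O1 is tied to C6, and C6 to the terminal nitrogen N5. In the product `C1COC(/[CH:9]=[CH:4]\[CH2:2][N:5]=[C:6]=[O:1])O1` the nitrogen sits on C2. What must happen? N5-C2 forms and O1-C9 breaks. C9-C4 and O1-C6 rise to double bonds, C4-C2 drops to a single bond and C6-N5 drops from a triple to a double bond. At the saddle point the reacting atoms form a ring of six atoms.

How high would you put the climb from the drawing alone? The forecaster reasoned that the linear cyanate fragment needs little reorganisation and that the departing oxygen should take up charge well. It thought that the acetal group on C9 could steady positive character there, which is probably mistaken, as that group is attached through a saturated carbon and withdraws electrons inductively. It expected the absence of a solvent to push the barrier up somewhat. The forecaster argued that the isocyanate should be much the more stable arrangement, so it expected a strong release of energy.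

Now the convention: what follows is electronic energy at ωB97M-V/def2-TZVP on geometries from B3LYP-D3(BJ)/def2-SVP in the gas phase wherever nothing else is named, with each barrier counted from the reactant at its lowest located minimum. For this saddle point the calculation finds a barrier in electronic energy above the reactant at its lowest located minimum at ωB97M-V/def2-TZVP//B3LYP-D3(BJ)/def2-SVP in the gas phase that comes to 19.7 kcal/mol. On the height of the climb, the blind forecast of 22.0 kcal/mol for the barrier in electronic energy above the reactant at its lowest located minimum at ωB97M-V/def2-TZVP//B3LYP-D3(BJ)/def2-SVP in the gas phase lies 2.3 kcal/mol over the calculated value. The blind forecast of -28.0 kcal/mol for the reaction energy in electronic energy between the separate, relaxed molecules of the two sides at ωB97M-V/def2-TZVP//B3LYP-D3(BJ)/def2-SVP in the gas phase lies 2.0 kcal/mol under the calculated value and counts as a hit.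

Which other numbers describe the same saddle point? Start with the kind of energy: going from electronic energy to electronic energy with zero-point energy at B3LYP-D3(BJ)/def2-SVP in the gas phase lowers the barrier, counted from the reactant at its lowest located minimum, by 1.1 kcal/mol. The enthalpy of activation is the difference in enthalpy between the saddle point and the reactant, thermal terms included. Here going from electronic energy to enthalpy at B3LYP-D3(BJ)/def2-SVP in the gas phase lowers the barrier, counted from the reactant at its lowest located minimum, by 1.5 kcal/mol. With the entropy term included you get a barrier in free energy (harmonic, 1 atm) above the reactant at its lowest located minimum at ωB97M-V/def2-TZVP//B3LYP-D3(BJ)/def2-SVP in the gas phase that comes to 19.5 kcal/mol. Treat the low modes differently and you have a barrier in free energy (low modes after Grimme, 1 atm) above the reactant at its lowest located minimum at ωB97M-V/def2-TZVP//B3LYP-D3(BJ)/def2-SVP in the gas phase that comes to 19.2 kcal/mol.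

What do other levels say on the same geometries? In short, the barrier in electronic energy above the reactant at its lowest located minimum in the gas phase, always with the saddle point and the minima on both sides as optimised at B3LYP-D3(BJ)/def2-SVP, comes to 14.8 kcal/mol at B3LYP-D3(BJ)/def2-SVP, 23.4 kcal/mol at M06-2X/6-31G(d), 22.4 kcal/mol at M06-2X/def2-TZVP, 16.2 kcal/mol at PBE0-D3(BJ)/def2-TZVP and 19.7 kcal/mol at ωB97M-V/def2-TZVP. Against the geometry's own level, set against B3LYP-D3(BJ)/def2-SVP, M06-2X/def2-TZVP//B3LYP-D3(BJ)/def2-SVP raises the barrier, counted from the reactant at its lowest located minimum, by 7.6 kcal/mol, both in electronic energy in the gas phase. Likewise, set against B3LYP-D3(BJ)/def2-SVP, PBE0-D3(BJ)/def2-TZVP//B3LYP-D3(BJ)/def2-SVP raises the barrier, counted from the reactant at its lowest located minimum, by 1.3 kcal/mol, both in electronic energy in the gas phase.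

One choice remains, the standard state, and it leaves you with a barrier in free energy (harmonic, 1 M) above the reactant at its lowest located minimum at ωB97M-V/def2-TZVP//B3LYP-D3(BJ)/def2-SVP in the gas phase that comes to 19.5 kcal/mol.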